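Bonds first, and here is the step: `[CuH:1]<-1<-2(<-[CH:2](C[C@@]3(C)C(S[C@H](C3=O)C)=O)=[CH2:4]1)<-[P](C)(C)c1ccccc1[P]2(C)C>>[Cu:1]<-1([CH2:4][CH2:2]C[C@]2(C)C([C@@H](SC2=O)C)=O)<-[P](c2ccccc2[P]1(C)C)(C)C`. By the drawing, C2-H1 forms, and Cu1-H1 and Cu1-C2 break. The drawing shows an insertion of an alkene into a copper-hydrogen bond that leaves copper on the end carbon.

Next, what sits on the metal. The ligands of Cu1 at the start include bis(dimethylphosphino)benzene, and that benzene ring holds on to copper through its phosphorus atoms. Cu1 also carries the hydride H1 and the alkene C2-C4, held side-on. In that alkene C4 is a terminal methylene carbon, and C2 carries a methylene link out to a ring that holds a sulfur atom, carbonyl groups and methyl groups. The atoms to watch are Cu1, H1, C2 and C4. H1 travels from Cu1 to C2, Cu1 lets go of C2, and C4 stays on copper. In the drawing the phosphine ligand and the sulfur ring come through the step with their connections intact.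

Both geometries and energies come from a neural network potential, OrbMol v2; the potential was trained to reproduce ωB97M-V/def2-TZVPD, and geometries and energies carry a correction from a small network, which learned at that level from related steps but from none that leave copper on the end carbon.

The drawing leaves some things open, so here are my questions. Which carbon of the alkene takes the hydrogen? The direction of addition was fixed by the drawing and not found by the calculation, and the direction with Cu1 on C2 is not covered here. Can the hydride go after a carbonyl carbon or some other part of the substrate before it reaches the alkene? Whether the hydride would take another group of the molecule first was not examined. What spin state does the copper complex carry along the path? The complex was taken as a singlet throughout.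

Now the shape, taking the moving atoms in turn. Cu1-H1 is 1.58 Å at the start and 1.61 Å at the saddle. Cu1-C2 passes from 2.14 Å at the start to 2.09 Å in the transition state. At the start C2-C4 is 1.37 Å, at the saddle point 1.42 Å. At the transition state C2-H1 comes to 1.66 Å. At the end the side-on hold is gone: Cu1 is bonded to C4, C4 to C2, and C2 carries the former H1 along with the link to the ring, while copper keeps its phosphine ligand. Bond lengths at the end are not given, as too few were checked.

Then the energies. Counting starts at the starting minimum, in gas-phase electronic energy. From there the step takes a climb of 8.9 kcal/mol to the saddle point. The barrier is that of a single starting conformer. The step ends 16.3 kcal/mol below its start. Electronic energies contain no zero-point energy, while a hydrogen moves in this step.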